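Look at this reaction with me: `c1cncc([C:6]([CH:7]=[C:9]=[O:3])=[O:8])c1.FC(F)(F)[CH:2]=[O:4]>>FC(F)(F)[C@@H:2]1[O:8][C:6](c2cccnc2)=[CH:7][C:9](=[O:3])[O:4]1`. What sits on the reacting atoms? In the left-hand molecule C6 carries a pyridine ring, bonded through a ring carbon, and C6 is doubly bonded to O8, so C6 is a ketone carbon. Beside it stands C7, a carbon with one hydrogen. C7 is doubly bonded to C9, and C9 is doubly bonded to O3. That run of atoms, C7, C9 and O3, is a ketene, and the ketone group sits directly on its C7 end.

Now the partner. C2 is the carbon of an aldehyde: it carries one hydrogen and a trifluoromethyl group, and it is doubly bonded to O4.

What can these two molecules build? Count along O8, C6, C7 and C9 and you have four atoms; C2 and O4 bring that to six. The product is a six-membered ring running C2, O8, C6, C7, C9, O4 and back to C2.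

Which bonds have to change to get there? O8-C2 forms, and C9-O4 forms: two new bonds, both in the same step. C6-C7 rises to a double bond. O8-C6 drops to a single bond, and C7-C9 drops to a single bond. On the aldehyde's side, C2-O4 drops to a single bond.

What does the product look like? C2 bears its hydrogen, its trifluoromethyl group and the two ring oxygens O8 and O4, and it is a stereocentre as drawn. C6 keeps the pyridine ring and is doubly bonded to C7. C9 keeps O3 as a carbonyl oxygen, and with O4 it forms an ester group inside the ring.

Each number in a solvent rests on single points at the gas-phase geometries, in electronic energy at B3LYP-D3(BJ)/def2-SVP, and is set against the gas phase; the barrier is counted from the complex of the two partners; up to 0.5 kcal/mol counts as about the same. The calculation gives a barrier of 6.8 kcal/mol in the gas phase for this step. With the conductor-like model, acetonitrile raises the barrier by 0.3 kcal/mol; toluene raises it by 0.2 kcal/mol: both count as about the same as in the gas phase. With SMD, acetonitrile raises the barrier by 0.1 kcal/mol; toluene raises it by 0.1 kcal/mol: both count as about the same as in the gas phase. The conductor-like model and SMD lie within 0.5 kcal/mol of each other in the barrier, for each solvent. Charges are IAO charges. The labelled atoms are O3, C9, C7, C6 and O8 of the ketene molecule and C2 and O4 of the aldehyde: O8-C2 forms, C9-O4 forms, C6-C7 rises to a double bond, O8-C6 drops to a single bond, C7-C9 drops to a single bond and C2-O4 drops to a single bond. Signs aside, the labelled atoms bear about as much charge at the transition state as at the reactant end of the path. In every 100 steps computed alike whose labelled atoms bear about as much charge, signs aside, at the transition state, acetonitrile in the conductor-like model lowers the barrier in 46, raises it in 18 and leaves it about the same in 36: this step belongs to the 36 with about the same barrier; in SMD acetonitrile leaves this step's barrier about the same.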